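Look at what sits on the reacting atoms of your two molecules, `[F:7][C:4][F:9]` and `CC(C)(c1cccc(F)c1)[C:6]#[CH:3]`. What does C4 carry? Two fluorines, F7 and F9, and nothing else: as drawn, this carbon has two bonds and no hydrogen. Now the alkyne. C3 is its terminal carbon and bears one hydrogen. C6, the other end of the triple bond, bears a carbon with no hydrogen on it. That neighbour holds two methyl groups and a phenyl ring, and the ring has a fluorine meta to the point of attachment. Here is the whole change as drawn: `[F:7][C:4][F:9].CC(C)(c1cccc(F)c1)[C:6]#[CH:3]>>CC(C)(c1cccc(F)c1)[C:6]1=[CH:3][C@@:4]1([F:7])[F:9]`. As drawn, from left to right, this step is an addition of a singlet carbene to an alkyne (a cyclopropene forms).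

Which bonds change? You can read them from the labels. Two bonds form, and both of them end on the same atom: C4-C3 is one new bond and C4-C6 is the other. The triple bond C3-C6 of the alkyne stands as a double bond in the product. Does anything leave? No: every atom of both molecules is still there in the product. What is new in it? A ring of three carbons, C3, C4 and C6, with the double bond inside the ring. C4 now has four bonds, to C3, C6, F7 and F9, while C3 keeps its hydrogen and C6 keeps its substituent. The two methyl groups, the phenyl ring and its fluorine stand in the product just as they stand in the alkyne.

Geometries from B3LYP-D3(BJ)/def2-SVP; on them electronic energies in the gas phase, barriers from the separated molecules. 5.7 kcal/mol at B3LYP-D3(BJ)/def2-SVP, 12.3 kcal/mol at ωB97M-V/def2-TZVP: this step's barrier moves by +6.6 kcal/mol between the two. In its class, 46 steps computed alike, the same change comes to +6.7 kcal/mol in the median and to between +5.7 kcal/mol and +7.3 kcal/mol in eight of ten: this step lies inside that span. Add the class's median to a barrier at B3LYP-D3(BJ)/def2-SVP: in eight of ten or more of these steps the sum lay within 1.0 kcal/mol of the barrier at ωB97M-V/def2-TZVP; on a next step of the class allow for as much. For this step too the sum came within the allowance: 12.4 kcal/mol, 0.1 kcal/mol from its barrier at ωB97M-V/def2-TZVP; taken as it is, the barrier at B3LYP-D3(BJ)/def2-SVP misses that at ωB97M-V/def2-TZVP by 6.6 kcal/mol; this step is one of the 46 steps counted.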